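In `C[CH2:9][CH:1](C)[CH3:3]`, C1 carries a methyl group and stands between the methylene carbon C9 and the methyl carbon C3, which holds H3; C9 in turn bears a further methyl group. In `[CH2:5]=[O:8]`, C5 carries two hydrogens and is doubly bonded to O8. The reaction as drawn is `[O:8]=[CH2:5].C[CH2:9][CH:1](C)[CH3:3]>>C[CH:1]=[CH2:3].C[CH2:9][CH2:5][OH:8]`. Read from the two sides, C5-C9 and O8-H3 are new bonds, C9-C1 and H3-C3 break, C1-C3 rises to a double bond and C5-O8 drops to a single bond. The fragment with C1 and C3 leaves as `[CH2:3]=[CH:1]C`, while C9, C5, O8 and H3 end up in `C[CH2:9][CH2:5][OH:8]`. The six atoms O8, C5, C9, C1, C3 and H3 form the ring of the transition state.

The forecaster pictured a transfer of the ene type with a saturated alkane as the partner giving up H3. The forecaster reasoned that cleaving a carbon-carbon single bond in a cyclic array should be much harder than breaking the pi bond of an ordinary ene donor, and it expected a barrier well above that of a normal ene reaction. With no strong thermodynamic pull, the transition state should sit late, with C9-C1 largely broken and C5-C9 well developed. The forecaster expected H3-C3 to loosen first as electron density drained toward C9-C1, and it expected O8 to pick up H3 somewhat later. The forecaster pictured a single cyclic transition state with no intermediate, so the path should run as one continuous stage.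

Barriers are counted from the complex of the two partners; unless something else is named they are given in electronic energy, in the gas phase, at B3LYP-D3(BJ)/def2-SVP. By bond order is meant the Wiberg bond order in the IAO basis, by charge the IAO charge. The atoms to watch along the path are C5, C9, O8 and H3. 2% into the stretch of the path in which the bonds change, the electronic energy at B3LYP-D3(BJ)/def2-SVP in the gas phase stands at 43.7 kcal/mol above the complex of the two partners; C5-C9 is 2.49 Å long (bond order 0.05), O8-H3 is 1.87 Å long (0.03), C9-C1 is 1.92 Å long (0.91), H3-C3 is 1.09 Å long (0.92).

Where does the transition state lie on this stretch? The transition state lies at 60% of the stretch of the path in which the bonds change. On the position of this saddle point, the blind forecast that the transition state would be late does not hold: the four forming and breaking bonds have made 44% of their change in bond order at the transition state, on average: by that measure (under 40% early, over 60% late) it is central; where it lies on the way, in per cent of the stretch, is another measure. The climb to it comes out as a barrier in electronic energy above the complex of the two partners at ωB97M-V/def2-TZVP//B3LYP-D3(BJ)/def2-SVP in the gas phase that comes to 96.6 kcal/mol. Beside it stands a barrier in electronic energy above the complex of the two partners at B3LYP-D3(BJ)/def2-SVP in the gas phase that comes to 88.3 kcal/mol. The blind forecast of 75.0 kcal/mol for the barrier in electronic energy above the complex of the two partners at B3LYP-D3(BJ)/def2-SVP in the gas phase was 13.3 kcal/mol too low.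

How do the four bonds change along the path? C9-C1 is half changed at 53% of the stretch of the path in which the bonds change; C5-C9 is half changed at 60% of that stretch. H3-C3 is half changed at 65% of that stretch; O8-H3 is half changed at 67% of that stretch. On the transfer of H3, the blind forecast that H3-C3 would change before O8-H3 along the path stays open: the calculation does not settle it. The forecast that the path would run in one stage holds: along the path the bonds change in one stage.

The next bonds to look at are C5-C9 and O8-H3. 97% into the stretch of the path in which the bonds change, the electronic energy at B3LYP-D3(BJ)/def2-SVP in the gas phase stands at 41.4 kcal/mol above the complex of the two partners; C5-C9 is 1.80 Å long (bond order 0.92), O8-H3 is 0.97 Å long (0.78), C9-C1 is 2.63 Å long (0.02), H3-C3 is 1.75 Å long (0.08). At 97% of that stretch the path is not yet at its end: the energy there lies 36.9 kcal/mol above the minimum at the product end of the path. The calculation gives a reaction energy of 4.5 kcal/mol in electronic energy between the minima at the two ends of the path at B3LYP-D3(BJ)/def2-SVP in the gas phase.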